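Let us take this case slowly, and you begin with the drawings alone. One partner is `[CH2:1]=[CH:5][CH:2]=[O:6]`: a carbon-carbon double bond, C1-C5, joined through C5-C2 to a carbonyl group, C2-O6. C1 is a methylene end, and O6 carries nothing but its bond to C2. The other partner is `CCO[CH:3]=[CH2:7]`. What sits on its double bond? An ethoxy group on C3, while C7 is again a plain methylene end.

Now look at the product, `CCO[C@@H:3]1[O:6][CH:2]=[CH:5][CH2:1][CH2:7]1`. Which atoms have become neighbours? C1 is joined to C7, and O6 is joined to C3. Two bonds form, then: C1-C7 forms between the two methylene ends, and O6-C3 forms at the carbon that bears the ethoxy group. The remaining changes can be read from the drawing too. C1-C5 drops to a single bond. C2-O6 drops to a single bond. C7-C3 drops to a single bond. C5-C2 rises to a double bond. C3 ends up bonded to two oxygen atoms, the ethoxy oxygen and O6. At the saddle point the reacting atoms form a ring of six atoms, and the arrangement found is the exo one.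

How high does the saddle point lie, and what does the step give back? Before any energy, you need the convention: what follows is electronic energy at B3LYP-D3(BJ)/def2-SVP in the gas phase wherever nothing else is named, with each barrier counted from the separated molecules. At the level where the geometries were optimised, the climb comes out as an 11.0 kcal/mol barrier in electronic energy above the separated molecules at B3LYP-D3(BJ)/def2-SVP in the gas phase. For the whole step the same calculation gives a reaction energy of -34.3 kcal/mol in electronic energy between the separate, relaxed molecules of the two sides at B3LYP-D3(BJ)/def2-SVP in the gas phase.

A barrier always belongs to a level. So what happens to this number when the same geometries, the saddle point's and those of the minima, are handed to other levels as single points? Take them one name at a time.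

The next level on our list yields a 14.9 kcal/mol barrier in electronic energy above the separated molecules at M06-2X/6-31G(d)//B3LYP-D3(BJ)/def2-SVP in the gas phase. As for the shift, set against B3LYP-D3(BJ)/def2-SVP, M06-2X/6-31G(d)//B3LYP-D3(BJ)/def2-SVP raises the barrier, counted from the separated molecules, by 3.9 kcal/mol, both in electronic energy in the gas phase. Its answer for the whole step is a reaction energy of -40.8 kcal/mol in electronic energy between the separate, relaxed molecules of the two sides at M06-2X/6-31G(d)//B3LYP-D3(BJ)/def2-SVP in the gas phase.

Then comes another name, and you meet it with two basis sets. With the basis set of the geometries, you obtain a 15.0 kcal/mol barrier in electronic energy above the separated molecules at ωB97X-D/def2-SVP//B3LYP-D3(BJ)/def2-SVP in the gas phase. Here set against B3LYP-D3(BJ)/def2-SVP, ωB97X-D/def2-SVP//B3LYP-D3(BJ)/def2-SVP raises the barrier, counted from the separated molecules, by 4.0 kcal/mol, both in electronic energy in the gas phase. Alongside it stands a reaction energy of -39.6 kcal/mol in electronic energy between the separate, relaxed molecules of the two sides at ωB97X-D/def2-SVP//B3LYP-D3(BJ)/def2-SVP in the gas phase.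

And with the other basis set? The single points return a 17.5 kcal/mol barrier in electronic energy above the separated molecules at ωB97X-D/6-311+G(d,p)//B3LYP-D3(BJ)/def2-SVP in the gas phase. The whole step comes with a reaction energy of -32.6 kcal/mol in electronic energy between the separate, relaxed molecules of the two sides at ωB97X-D/6-311+G(d,p)//B3LYP-D3(BJ)/def2-SVP in the gas phase. For the shift, set against B3LYP-D3(BJ)/def2-SVP, ωB97X-D/6-311+G(d,p)//B3LYP-D3(BJ)/def2-SVP raises the barrier, counted from the separated molecules, by 6.5 kcal/mol, both in electronic energy in the gas phase.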